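`CC[C@:9]12O[C@H:8]([CH:1]=[CH:6]1)[C:7](C(F)(F)F)=[C:3]2C(F)(F)F>>CC[c:9]1o[cH:8][c:7](C(F)(F)F)[c:3]1C(F)(F)F.[CH:6]#[CH:1]`

`Fc1cccc([C@:9]23O[C@H:8]([CH:1]=[CH:6]2)[C:7](C(F)(F)F)=[C:3]3C(F)(F)F)c1>>Fc1cccc(-[c:9]2o[cH:8][c:7](C(F)(F)F)[c:3]2C(F)(F)F)c1.[CH:6]#[CH:1]`

Taken from left to right as drawn, the one reaction is a retro-Diels-Alder loss of an alkyne from a 7-oxanorbornadiene to a furan and so is the other.

The single change between the two structures is the group on C9: the ethyl member carries an ethyl group there, and the 3-fluorophenyl member a benzene ring bound to C9 through one ring carbon, with the fluorine meta to that carbon. On the left-hand side of each reaction stands one bicyclic molecule, in which C9 and C8 are linked by three bridges: the oxygen atom, the C1-C6 double bond and the C3-C7 double bond, with a trifluoromethyl group on C3 and another on C7. On the right-hand side stand two molecules, a furan and the alkyne. In both members C9-C6 and C8-C1 break. C1 and C6 make up the alkyne, where C1-C6 rises to a triple bond. C9, the oxygen atom, C8, C7 and C3 make up the furan ring, where C9-C3 and C7-C8 each rise to a double bond and C3-C7 drops to a single bond. The changed group stands on C9 on both sides, directly on an atom whose bonds change. On the left-hand side C9 is the bridgehead at one end of C9-C6; on the right-hand side it is the furan carbon between the oxygen atom and C3.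

Both reaction energies are defined alike: the difference between the separate, relaxed molecules of the two sides, with the left-hand side subtracted; two reaction energies within 1.0 kcal/mol of each other are too close to call; otherwise the more negative one is named as the lower; the four reaction energies are electronic energies, computed for the gas phase; at neither level is a structure relaxed again: reactants and products stand as optimised at B3LYP-D3(BJ)/def2-SVP.

The ethyl member's reaction energy at B3LYP-D3(BJ)/def2-SVP amounts to 14.2 kcal/mol, the 3-fluorophenyl member's to 12.1 kcal/mol: the 3-fluorophenyl member is lower in reaction energy by 2.1 kcal/mol.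

For the reaction energy at ωB97M-V/def2-TZVP the calculation returns 14.7 kcal/mol for the ethyl member and 14.6 kcal/mol for the 3-fluorophenyl member; the two differ by 0.1 kcal/mol: too close to call.

The difference, the 3-fluorophenyl member's reaction energy less the ethyl member's, is itself a reaction energy: that of a formal exchange, the 3-fluorophenyl member's reaction run forwards and the ethyl member's run backwards.

From B3LYP-D3(BJ)/def2-SVP to ωB97M-V/def2-TZVP, +0.5 kcal/mol is the shift of the ethyl member's reaction energy and +2.5 kcal/mol that of the 3-fluorophenyl member's: the difference goes from -2.1 kcal/mol to -0.1 kcal/mol, a change of 2.0 kcal/mol.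

The count for this class covers 202 pairs built from 157 reactions: a pair's difference changes by a median of 0.4 kcal/mol, against 1.8 kcal/mol for a reaction energy alone, both as sizes; in eight pairs out of ten the change is 1.2 kcal/mol or less; a lower member is named at B3LYP-D3(BJ)/def2-SVP in 108 pairs; at ωB97M-V/def2-TZVP that member stays lower in 98, gives way in none, and the call is too close in 10; that count includes this pair.

For a pair of the class that was not counted, the difference at B3LYP-D3(BJ)/def2-SVP is kept as the estimate at ωB97M-V/def2-TZVP, with 1.2 kcal/mol either way covering eight cases out of ten; the ranking is kept in 98 of 108 ranked pairs; for a single reaction energy the median shift is 1.8 kcal/mol, two times the difference's 0.4 kcal/mol or more; the accuracy of either level is not what these counts test.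

For this pair the rule is off by 2.0 kcal/mol, a miss outside the 1.2 kcal/mol that covers eight pairs in ten; and a ranking is possible at B3LYP-D3(BJ)/def2-SVP (the 3-fluorophenyl member lower) but not at ωB97M-V/def2-TZVP.

How often such an estimate holds was counted on some computed cases of the class; for further cases it may hold less often.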